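The first thought on seeing `CC(C)/[CH:5]=[S+:1]/[O-:2].C[C:6](C)=[CH:8]C=O>>CC(C)[C@@H:5]1[S:1][O:2][C:6](C)(C)[C@@H:8]1C=O` would be that O2 should have to reach a carbon bearing two methyl groups.

As drawn, from left to right, this step is a 1,3-dipolar cycloaddition of a sulfine (a thiocarbonyl oxide) to an alkene. Partner A is `CC(C)/[CH:5]=[S+:1]/[O-:2]`, which bears S1, O2 and C5, and partner B is `C[C:6](C)=[CH:8]C=O`, which bears C6 and C8. C5 of partner A carries an isopropyl group, and C8 of partner B carries the aldehyde group. As drawn, C5 is doubly bonded to S1 and C6 is doubly bonded to C8. Two bonds form, C5-C8 and O2-C6. C5-S1 drops to a single bond, and C8-C6 drops to a single bond. The product as drawn is a ring of five atoms: S1, O2, C6, C8 and C5.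

The forecaster expected the two methyl groups to hold back the O2-C6 bond. It reasoned that the O2-C6 distance at the saddle point should be noticeably longer than the C5-C8 distance. Both forming bonds should be well stretched against their final lengths, and the forecaster concluded that the saddle point would lie centrally between reactants and product. On the energy, the forecaster judged that a sulfine should be only a modest dipole. It reasoned that the gem-dimethyl substitution should deactivate the alkene despite the aldehyde group. It also assumed that forming the bond to C6 would cost energy. From these three points the forecaster inferred a figure for the climb out of the complex of the two partners.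

Geometry comes next. The optimised saddle point has C5-C8 measuring 2.32 Å at the transition state, on the way to C5-C8 measuring 1.54 Å at the product end of the path. The blind forecast of 2.15 Å for C5-C8 at the transition state came out 0.17 Å too short. For the carbon-oxygen contact the optimised structure has O2-C6 measuring 2.01 Å, and the path ends with O2-C6 measuring 1.45 Å at the product end of the path. The blind forecast of 2.30 Å for O2-C6 at the transition state came out 0.29 Å too long.

Charges are IAO charges and bond orders are Wiberg bond orders in the IAO basis, at B3LYP-D3(BJ)/def2-SVP. Along the path the bonds change in one stage. The three remaining bonds of the ring stand at a bond order of 1.33 for C5-S1 at the transition state, a bond order of 1.35 for C8-C6 and a bond order of 1.09 for S1-O2. What of the two bonds under construction? C5-C8 has made 33% of its change in bond order, and O2-C6 has made 41% of its change in bond order. The two forming bonds have made 37% of their change in bond order on average. The blind forecast that the transition state would be central does not hold: the saddle point is early.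

The electronic side of the saddle point can be read from the two partners. The calculation places a net charge of -0.01 e on partner A at the transition state and a net charge of 0.01 e on partner B at the transition state. Among the frontier orbitals of the separate molecules, the gap from the HOMO of partner B to the LUMO of partner A at B3LYP-D3(BJ)/def2-SVP, 4.8 eV, is smaller than the gap from the HOMO of partner A to the LUMO of partner B at B3LYP-D3(BJ)/def2-SVP, 5.1 eV.

The energies remain. The level is B3LYP-D3(BJ)/def2-TZVP//B3LYP-D3(BJ)/def2-SVP in the gas phase and the energies are given in electronic energy, unless something else is named; a barrier is counted from the complex of the two partners. The step as a whole carries a -9.6 kcal/mol reaction energy in electronic energy between the minima at the two ends of the path at B3LYP-D3(BJ)/def2-TZVP//B3LYP-D3(BJ)/def2-SVP in the gas phase. Reshaping the molecules for the saddle point has its price, and the electronic distortion energy of partner A at B3LYP-D3(BJ)/def2-SVP in the gas phase, 14.1 kcal/mol, is larger than that of partner B, 11.6 kcal/mol. The 14.1 kcal/mol of electronic energy to distort partner A, the 11.6 kcal/mol of electronic energy to distort partner B and the electronic interaction energy of -22.7 kcal/mol between them add up to the barrier of 3.0 kcal/mol in electronic energy above the separated molecules at B3LYP-D3(BJ)/def2-SVP in the gas phase. The climb itself is a barrier in electronic energy above the complex of the two partners at B3LYP-D3(BJ)/def2-TZVP//B3LYP-D3(BJ)/def2-SVP in the gas phase that comes to 20.4 kcal/mol. The blind forecast of 19.5 kcal/mol for the barrier in electronic energy above the complex of the two partners at B3LYP-D3(BJ)/def2-TZVP//B3LYP-D3(BJ)/def2-SVP in the gas phase came out 0.9 kcal/mol too low, which counts as a hit. With the geometries unchanged, a better level, ωB97M-V/def2-TZVP, gives this step a barrier of 21.4 kcal/mol above the complex of the two partners and a reaction energy of -21.6 kcal/mol.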